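Which groups sit on the reacting atoms, as drawn? The whole step reads `[BH3-:9][NH3+:8].COc1cccc(C[CH:1]=[O:2])c1>>[BH2:9][NH2:8].COc1cccc(C[CH2:1][OH:2])c1`.

As drawn, from left to right, this step is a transfer of two hydrogens from an amine borane to a carbonyl group.

What does the amine borane bring? `[BH3-:9][NH3+:8]` holds two heavy atoms, boron and nitrogen, joined to each other. B9 carries three hydrogens, H9 among them, and a formal negative charge. N8 carries three hydrogens, H8 among them, and a formal positive charge.

What stands around the carbonyl group? `COc1cccc(C[CH:1]=[O:2])c1` is an aldehyde. Its carbon C1 carries one hydrogen, a double bond to O2 and a methylene group. O2 has C1 as its only neighbour and carries no hydrogen. The methylene group leads to a benzene ring, and that ring holds a methoxy group in the meta position to it.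

Which bonds change? H9 passes from boron to carbon: B9-H9 breaks and H9-C1 forms. H8 passes from nitrogen to oxygen: H8-N8 breaks and H8-O2 forms. C1-O2 drops to a single bond. The two hydrogens start on neighbouring atoms of one molecule and end on neighbouring atoms of the other. No bond of the methylene group, the benzene ring or the methoxy group changes.

What is new in the products? They are `[BH2:9][NH2:8]` and `COc1cccc(C[CH2:1][OH:2])c1`. The first is drawn without formal charges, and B9 and N8 each bear two hydrogens. The second is an alcohol: C1 bears two hydrogens, with the former H9 as the new one, and O2 bears the former H8.

On geometries from B3LYP-D3(BJ)/def2-SVP throughout: electronic energies in the gas phase, with barriers from the complex of the two partners. A complex of the two molecules lies 12.2 kcal/mol below them at M06-2X/def2-TZVP, and the saddle point 1.1 kcal/mol below them: counted from the separated molecules the barrier would be negative, so the barriers here count from the complex. This step's barrier is 11.1 kcal/mol at M06-2X/def2-TZVP and 13.5 kcal/mol at ωB97M-V/def2-TZVP: it moves by +2.4 kcal/mol. For that change the class's median is +2.3 kcal/mol over 155 steps computed alike; eight of ten lie between +1.7 kcal/mol and +2.9 kcal/mol; this step lies inside that span. The barrier at M06-2X/def2-TZVP with the class's median added came within 0.6 kcal/mol of the barrier at ωB97M-V/def2-TZVP in eight of ten or more of these steps: allow for as much on a next step of the class. For this step the sum is 13.4 kcal/mol and the barrier at ωB97M-V/def2-TZVP 13.5 kcal/mol: 0.1 kcal/mol apart, within the allowance; without the median added the miss is 2.4 kcal/mol; this step is itself among the 155 steps counted.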